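`N#CC[N:9]=[N+:2]=[N-:3].CC(=O)OC[C:8]#[C:5]C`

We have two bonds to make on this board, N9-C5 and N3-C8, and the reaction is `N#CC[N:9]=[N+:2]=[N-:3].CC(=O)OC[C:8]#[C:5]C>>CC(=O)OC[c:8]1[n:3][n:2][n:9](CC#N)[c:5]1C`. Nothing in the drawing is marked as breaking, so those two new bonds are the ones we keep our eyes on.

Let us read the left side atom by atom. In the azide `N#CC[N:9]=[N+:2]=[N-:3]`, N9 is the nitrogen bonded to the methylene that carries the cyano group, N2 is the central nitrogen with the formal plus charge, and N3 is the terminal nitrogen with the formal minus charge. In the alkyne `C[C:5]#[C:8]COC(C)=O`, C5 and C8 are joined by the triple bond; C5 carries a methyl group, and C8 carries a methylene that leads through oxygen to the ester group.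

The right side, `CC(=O)OC[c:8]1[n:3][n:2][n:9](CC#N)[c:5]1C`, holds a five-membered ring. Walking round it from C8 we meet N3, N2, N9 and C5, and C5 is joined back to C8. N9 keeps its methylene and cyano group, C5 its methyl group, and C8 its methylene and ester group. So the drawing fixes the pairing: N9 goes to C5, and N3 goes to C8. Neither the cyano group nor the ester group has a bond that forms here.

The step drawn here, read from left to right, is a 1,3-dipolar cycloaddition of an azide to an alkyne.

We fix our terms at this point. What follows is electronic energy at B3LYP-D3(BJ)/def2-SVP in the gas phase, with each barrier counted from the complex of the two partners, wherever nothing else is named. The bond orders are of Wiberg's kind, in the IAO basis.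

Now we follow the path from the reactant end. Our reading goes to N9-C5 and N3-C8: once 3% of the stretch of the path in which the bonds change lies behind, the electronic energy at B3LYP-D3(BJ)/def2-SVP in the gas phase has come to 14.7 kcal/mol above the complex of the two partners; N9-C5 measures 2.49 Å (bond order 0.07), N3-C8 measures 2.48 Å (0.08).

How high is the pass on this path? The calculation gives a barrier that comes to 19.5 kcal/mol above the complex of the two partners, in electronic energy at B3LYP-D3(BJ)/def2-SVP in the gas phase. Beside it stands a barrier that comes to 23.7 kcal/mol above the complex of the two partners, in electronic energy at ωB97M-V/def2-TZVP//B3LYP-D3(BJ)/def2-SVP in the gas phase.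

Where does the transition state lie? The transition state comes at 28% of the stretch of the path in which the bonds change.

How far have the two forming bonds come at that point? The two forming bonds have made 21% of their change in bond order at the transition state, on average: by that measure (under 40% early, over 60% late) it is early; where it lies on the way, in per cent of the stretch, is another measure. The path runs in one stage.

The atoms N2 and N3 are neighbours on both sides of the arrow, and so are C5 and C8. We carry on along the path and return to N9-C5 and N3-C8: once 98% of the stretch of the path in which the bonds change lies behind, the electronic energy at B3LYP-D3(BJ)/def2-SVP in the gas phase has come to 47.5 kcal/mol below the complex of the two partners; N9-C5 measures 1.45 Å (bond order 1.15), N3-C8 measures 1.40 Å (1.25).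

At 98% of that stretch the path is not yet at its end: the energy there lies 20.5 kcal/mol above the minimum at the product end of the path. The step carries a reaction energy that comes to -68.0 kcal/mol between the minima at the two ends of the path, in electronic energy at B3LYP-D3(BJ)/def2-SVP in the gas phase.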